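Look at the reaction as drawn, `C[Si](C)(C)C/[CH:1]=[CH:6]/[O:9][CH2:5][C:7]#[CH:2]>>C[Si](C)(C)C[C@H:1]([CH:2]=[C:7]=[CH2:5])[CH:6]=[O:9]`, and start with what sits on the reacting atoms. C1 is an alkene carbon carrying one hydrogen and a trimethylsilylmethyl group. Its partner C6 carries one hydrogen and the ether oxygen O9. Beyond O9 stands the methylene carbon C5, joined to C7, the internal carbon of a terminal alkyne whose other carbon, C2, carries one hydrogen. The step drawn here, read from left to right, is a propargyl Claisen-type [3,3]-sigmatropic rearrangement to an allene.

What is the molecule on the left? It is a propargyl vinyl ether with the silicon-bearing group on the vinyl end. And on the right? You have an aldehyde with an allene attached to the carbon next to the carbonyl group. Which bond is new? C1-C2 forms, joining the alkene carbon to the alkyne end. Which bond is gone? O9-C5 breaks, and the oxygen is no longer an ether oxygen. What becomes of the bonds in between? C6-O9 rises to a double bond, giving the aldehyde group. C1-C6 drops to a single bond. C5-C7 rises to a double bond. C7-C2, triple on the left, is a double bond on the right, with C7 at the centre of the allene. C1 now carries four different groups, a hydrogen, the trimethylsilylmethyl group, the aldehyde group and the allene, and it is drawn as a stereocentre of one configuration.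

Reaction energies are differences between the reactant and the product, each at its lowest located minimum; only the level of the energy changes: the geometries are those of B3LYP-D3(BJ)/def2-SVP; all energies are electronic energies in the gas phase. From M06-2X/def2-TZVP to ωB97M-V/def2-TZVP this step's reaction energy goes from -19.1 kcal/mol to -22.2 kcal/mol: a shift of -3.1 kcal/mol. Within the class, over 197 counted steps, the shift has a median of -3.1 kcal/mol, eight of ten from -3.8 kcal/mol to -2.7 kcal/mol; among those counted, this step lies inside that span. For a further step in this class, the estimate of the reaction energy at ωB97M-V/def2-TZVP is the value at M06-2X/def2-TZVP less 3.1 kcal/mol, with a margin of 0.7 kcal/mol, that span's farthest reach from its median; that margin is on the change of level alone. Worked on this step, -19.1 kcal/mol less 3.1 kcal/mol makes -22.2 kcal/mol: the value at ωB97M-V/def2-TZVP, to the tenth.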